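Start with the groups at the reacting atoms of `Cl[C:10]([CH:3]=[C:4]=[O:9])=[O:8].CC[CH:6]=[O:2]>>CC[C@H:6]1[O:8][C:10](Cl)=[CH:3][C:4](=[O:9])[O:2]1`. As drawn, from left to right, this step is a [4+2] cycloaddition of an alpha-oxoketene with a carbonyl compound to a 1,3-dioxin-4-one. On the left, `[O:9]=[C:4]=[CH:3][C:10](=[O:8])Cl` is a chain of three carbons. C4 is the ketene carbon, doubly bonded to O9 and to C3. C3 carries one hydrogen. C10 is an acid chloride carbon, carrying the chlorine and the carbonyl oxygen O8. The second molecule, `CC[CH:6]=[O:2]`, is propanal: C6 is its aldehyde carbon, with a hydrogen and an ethyl group on it, and O2 is its carbonyl oxygen. On the right stands one molecule, `CC[C@@H:6]1[O:2][C:4](=[O:9])[CH:3]=[C:10](Cl)[O:8]1`, with a six-membered ring that holds two oxygens. Two new bonds join the two molecules: O8-C6 forms and C4-O2 forms. No bond breaks outright. C6-O2 drops to a single bond, O8-C10 drops to a single bond, and C3-C4 drops to a single bond, while C10-C3 rises to a double bond. In the product, C6 is bonded to both ring oxygens and is a stereocentre, drawn as one enantiomer. C10 carries the chlorine at one end of the ring double bond, and C4 is a ring carbonyl carbon with O9 outside the ring.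

A reaction energy is the difference between the separate, relaxed molecules of the two sides; all energies are electronic energies in the gas phase; the geometries come from B3LYP-D3(BJ)/def2-SVP and stay the same at both levels. The reaction energy of this step is -17.3 kcal/mol at B3LYP/def2-SVP, -22.2 kcal/mol at B3LYP-D3(BJ)/def2-SVP; that is a shift of -4.9 kcal/mol. Among the 473 steps counted for this class, the median shift is -6.1 kcal/mol, with eight of ten between -7.6 kcal/mol and -4.3 kcal/mol; among those counted, this step lies inside that span. For a further step of this class, take 6.1 kcal/mol off the value at B3LYP/def2-SVP, and the result estimates that step's reaction energy at B3LYP-D3(BJ)/def2-SVP, with a margin of 1.8 kcal/mol, that span's farthest reach from its median; that margin is on the change of level alone. This step by the rule: -17.3 kcal/mol less 6.1 kcal/mol comes to -23.4 kcal/mol; at B3LYP-D3(BJ)/def2-SVP the calculation gives -22.2 kcal/mol; the difference, 1.2 kcal/mol, is inside the margin.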